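Start with what stays put: every bond survives the step, and the first and last forms share one drawing. Take `c1(CC)cccc2[c:6](O[CH2:3]C)[c:10](-[c:5]3[o:4]cc(C)[c:7]3[CH2:9][O:11]C)[cH:8]cc12`, which is case A, and `c1(cscn1)NS(=[O:22])(c1cc(c([O:21][c:19]2ccc(F)[cH:17][c:23]2-[c:12]2[cH:25]cn[n:16]2[CH2:15][CH2:20][OH:24])cc1F)Cl)=O`, which is case B. OrbMol v2 (a neural network potential) yielded the geometries and energies. What kind of step are you watching? In each the step is a biaryl-type turn through the plane.

Look at the moving part. Both axes are a single bond from a carbon of a six-membered ring to a carbon of a five-membered ring. The ring systems differ: in case A, C10 belongs to a fused pair of six-membered rings and C5 to a ring holding an oxygen, whereas in case B, C23 sits on a single benzene ring and C12 on a ring holding adjacent nitrogens.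

Case A first. Around C10-C5 of case A, C8 bears a hydrogen, C6 bears an ether oxygen, O4 is bare and C7 bears a methylene carbon. That ether oxygen carries an ethyl group, with H3 on its first carbon, and C9 carries a methoxy group through O11. Going through the plane brings C6 of case A past O4 and C8 past C7. Now for the energies. Counting starts at the starting form, with gas-phase electronic energy. From the start you meet a 4.6 kcal/mol barrier for case A. Each barrier comes from one starting conformer only. The second minimum of case A sits 3.0 kcal/mol above the first, which leaves a barrier of 1.6 kcal/mol for the way back of case A. What does the geometry do on the way? The twist of one ring against the other of case A reads 11° at the top, against about 40° at the outset and about 65° at the finish. The torsion C6-C10-C5-C7 of case A is -167° at the top. Which atoms meet at the edges? On the edge where C6 of case A faces O4, the closest contact at the top is H3···O4 at 2.44 Å, and where C8 of case A passes C7, H8···H9 closes to 2.04 Å at the top. C10-C5 of case A keeps the value 1.47 Å from start to end. Does the methoxymethyl arm on the five-membered ring stay still? C7-C9 of case A turns as well on the way, and the torsion angle C5-C7-C9-O11 of case A measures 57° at the top.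

Now case B. Of the four atoms beside the axis of case B, C17 bears a hydrogen, C19 bears an ether oxygen, C25 bears a hydrogen and N16 bears a methylene carbon. Here O21 leads to a second benzene ring bearing chlorine, fluorine and a sulfonamide, and C15 begins a hydroxyethyl arm. Going through the plane brings C19 of case B past C25 and C17 past N16. This time you pay a climb of 11.0 kcal/mol to the saddle point for case B. Counted from the start, the final form of case B is 2.9 kcal/mol higher, and that sets up a return barrier of case B of 8.1 kcal/mol. And the geometry along this path? The angle between the two ring planes of case B moves from about 70° through 5° at the top to about 60°. At the top the torsion angle C19-C23-C12-N16 of case B comes to 175°. Who meets whom on each edge here? Where C19 of case B passes C25, the nearest approach is O21···H25 at 2.25 Å, and where C17 of case B passes N16, H17···H15 closes to 1.88 Å at the top. C23-C12 of case B is 1.48 Å at the outset, 1.48 Å at the top and 1.47 Å at the finish. Now follow H24, the hydroxyl hydrogen at the end of the arm, and O22, a sulfonyl oxygen on the second benzene ring. H24···O22 of case B moves from 2.1 Å through 10.3 Å at the top to 10.9 Å. N16-C15 of case B turns as well on the way, and the torsion angle C12-N16-C15-C20 of case B is 81° at the top.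

Set the two side by side. Case B has the higher barrier, 6.4 kcal/mol above that of case A. Read that gap with care. These are different molecules, so a gap in barrier need not come from the axis alone. And what do the energies rest on? The potential was built to copy ωB97M-V with def2-TZVPD. One last caution about the paths themselves. Each molecule has one computed transition state here, and more may exist.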